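Look at what sits on the reacting atoms in `COC(=O)[N-:8][N+:2](C)=[CH2:3].COC(=O)C[C:9]#[CH:1]>>COC(=O)C[C:9]1=[CH:1][N:8](C(=O)OC)[N:2](C)[CH2:3]1`. On the left, N2 bears the positive formal charge, a methyl group and a double bond to C3, and C3 is a bare methylene end with two hydrogens. N8, the other neighbour of N2, bears the negative formal charge and a methoxycarbonyl group. So the three-atom chain N8, N2, C3 has a charged nitrogen at its centre, a carbon at one end and a nitrogen with that methoxycarbonyl group at the other. In the partner, the triple bond C9-C1 has a hydrogen on C1, and C9 carries a methylene group that leads on to the ester group.

The step drawn here, read from left to right, is a 1,3-dipolar cycloaddition of an azomethine imine to an alkyne.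

Reading across the arrow, we see that two bonds form, C3-C9 and N8-C1. C3 ends up joined to the substituted alkyne carbon C9, and N8 to the terminal carbon C1. C3-N2 drops to a single bond. C9-C1 is drawn double on the right. The product carries a five-membered ring with both nitrogens side by side in it, and it has no formal charges left. The methyl group, the methoxycarbonyl group and the side chain with the ester group all stay outside the ring.

We fix our terms now. For the energies, unless the sentence names something else, read every energy as electronic energy at B3LYP-D3(BJ)/def2-SVP in the gas phase and every barrier as measured from the complex of the two partners. For the bonds, the bond orders are of Wiberg's kind, in the IAO basis and the charges are IAO charges. Along the path the bonds change in one stage.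

Where does the transition state lie? The transition state is reached at 36% of the stretch of the path in which the bonds change.

How high does it stand? The calculation gives a barrier that comes to 10.8 kcal/mol above the complex of the two partners, in electronic energy at B3LYP-D3(BJ)/def2-SVP in the gas phase. Beside it stands a barrier that comes to 14.6 kcal/mol above the complex of the two partners, in electronic energy at ωB97M-V/def2-TZVP//B3LYP-D3(BJ)/def2-SVP in the gas phase.

How far have the two forming bonds come at that point? The two forming bonds have made 26% of their change in bond order at the transition state, on average: by that measure (under 40% early, over 60% late) it is early; where it lies on the way, in per cent of the stretch, is another measure.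

Now we watch C3-C9 and N8-C1 on the way down from the saddle point. The point at 51% of the stretch of the path in which the bonds change has an electronic energy at B3LYP-D3(BJ)/def2-SVP in the gas phase of 7.6 kcal/mol above the complex of the two partners, with 2.10 Å for C3-C9 (bond order 0.49), 2.07 Å for N8-C1 (0.45).

We keep our eyes on C3-C9 and N8-C1. The point at 98% of that stretch has an energy of -41.7 kcal/mol, with 1.55 Å for C3-C9 (bond order 0.96), 1.54 Å for N8-C1 (0.99).

From the point at 98% of that stretch the energy has 17.2 kcal/mol yet to fall to the minimum at the product end of the path. The computed step has a reaction energy of -58.9 kcal/mol between the minima at the two ends of the path, in electronic energy at B3LYP-D3(BJ)/def2-SVP in the gas phase.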